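How do I read this reaction off its structures, and what does the calculation say about its barrier?

Take the drawn reaction and look at what sits at the reacting atoms: `CC[C@:6]1(c2ccco2)[CH2:2][C:7](=O)[O:4]1>>CC[C:6](c1ccco1)=[O:4].O=[C:7]=[CH2:2]`. As drawn, from left to right, this step is a [2+2] cycloreversion of a beta-lactone to a ketene and a carbonyl compound.

The reactant, `CC[C@:6]1(c2ccco2)[CH2:2][C:7](=O)[O:4]1`, is a lactone whose ring has four members. That ring runs from C6 to C2, on to C7, on to O4 and back to C6. C6 carries two substituents beyond its ring bonds: an ethyl group and a furan ring, joined through the furan carbon next to the furan oxygen. With C2 and O4 as its other neighbours, C6 bears four different groups and no hydrogen, and the drawing marks it as a stereocentre. C2 is a methylene carbon, with two hydrogens beyond its ring bonds. C7 is the carbonyl carbon of the lactone: it holds an oxygen outside the ring by a double bond, and its two single bonds go to C2 and to O4. O4 is the ring oxygen, bonded to C6 and C7.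

Now the changes, read from the labels. Two bonds break: C2-C6 and O4-C7. Each is a single bond of the ring, and they stand opposite each other in it, so the ring comes apart into two molecules. C2-C7 rises to a double bond, and C6-O4 rises to a double bond. The new molecules are the ketene `O=[C:7]=[CH2:2]`, where C7 bears a double bond to C2 beside its double bond to oxygen, and the ketone `CC[C:6](c1ccco1)=[O:4]`, where C6 bears the ethyl group, the furan ring and a double bond to O4.

Both barriers count from the reactant at its lowest located minimum, at B3LYP-D3(BJ)/def2-SVP in the gas phase, with geometries and harmonic frequencies of that level; in this class one molecule passes through the saddle point. The energy that vibrations keep at absolute zero, the zero-point energy, differs between starting point and saddle point: that difference is added. The barrier goes from 44.5 kcal/mol in electronic energy to 42.1 kcal/mol with zero-point energy: by -2.4 kcal/mol. 166 reactions counted for the class: a median correction of -3.0 kcal/mol, four in five between -3.5 kcal/mol and -2.6 kcal/mol. What to try on a further reaction of the class: take off 3.0 kcal/mol, allow a margin of 0.5 kcal/mol; at least four cases in five stayed inside that. For this reaction the median correction gives 41.5 kcal/mol, the computed barrier 42.1 kcal/mol: a gap of 0.6 kcal/mol, outside the margin.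

How often such an estimate holds was counted on some computed cases of the class; for further cases it may hold less often.

On the same geometries the more reliable ωB97M-V/def2-TZVP gives this step an electronic barrier of 53.0 kcal/mol.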